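Seeing two enamines side by side, the forecaster thought of a four-centre exchange. In the drawn reaction `C/[CH:3]=[CH:7]\N.C=[CH:8][NH2:4]>>C=[CH:8][C@@H:3](C)[CH:7](N)[NH2:4]` the bond C3-C8 forms, the bond C7-N4 forms, and the bond N4-C8 breaks. The four atoms C3, C8, N4 and C7 thus make up the reacting ring. To fix the names: partner A is `C=[CH:8][NH2:4]`, which bears N4 and C8, and partner B is `C/[CH:3]=[CH:7]\N`, which bears C3 and C7.

How high should the climb be? The forecaster reasoned that a four-membered array of this kind would get no help from orbital symmetry and would overlap poorly. It reasoned further that a push-pull character should ease the cost. The forecaster pictured C7 as an iminium-like centre supported by its own amino group as C3 attacks C8. The lone pair of N4 was expected to reach over to C7 while its tie to C8 loosens. The forecaster concluded that the barrier should still be that of a strongly forbidden thermal process.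

What should the ring look like at the top? The forecaster expected the carbon-carbon contact to be long, as it thought typical of such a bond being built in a cyclic transition state. The forecaster argued that the nitrogen would have to be stretched well away from C8, since its departure should open the way for the new vinyl group. With forming and breaking bonds expected to be about equally done, the transition state should be central.

Now the calculation, beginning with geometry. The new carbon-carbon contact comes out of the optimised saddle point as C3-C8 at 1.66 Å at the transition state, and the path ends with C3-C8 at 1.51 Å at the product end of the path. On that distance, the blind forecast of 2.10 Å for C3-C8 at the transition state came out 0.44 Å too long.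

Next, the bond from nitrogen to its old carbon. The path starts with N4-C8 at 1.39 Å at the reactant end of the path, and the saddle point has N4-C8 at 1.54 Å at the transition state. The forecast of 1.90 Å for N4-C8 came out 0.36 Å too long.

The third side of the ring is the contact of the nitrogen with its new carbon. Here N4-C8 at the transition state, 1.54 Å, is shorter than C7-N4, 1.91 Å.

How far has each bond come? A word on definitions is needed: charges are IAO charges and bond orders are Wiberg bond orders in the IAO basis, at B3LYP-D3(BJ)/def2-SVP. By this count C3-C8 stands at 78% of its change in bond order at the transition state, and C7-N4 stands at 50% of its change in bond order. For the bond to be given up, N4-C8 stands at 26% of its change in bond order. Bond forming thus runs ahead of bond breaking, against the forecaster's guess that the two would be about equally done. The fourth side of the ring is found as C7-C3 with a bond order of 1.04. Over the ring as a whole, on average the three forming and breaking bonds stand at 52% of their change in bond order. As to where the saddle point lies between the two ends, the blind forecast that the transition state would be central holds: the transition state is central.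

Which way does charge move between the two molecules? In the computed structure partner A has taken up 0.25 e of charge at the transition state.

What does it cost to reach this geometry? For what comes next, energies are given in electronic energy at ωB97M-V/def2-TZVP//B3LYP-D3(BJ)/def2-SVP in the gas phase, unless something else is named, and a barrier is counted from the separated molecules. Split into its parts, the 48.9 kcal/mol of electronic energy to distort partner A, the 29.3 kcal/mol of electronic energy to distort partner B and the electronic interaction energy of -22.4 kcal/mol between them add up to the barrier of 55.8 kcal/mol in electronic energy above the separated molecules at B3LYP-D3(BJ)/def2-SVP in the gas phase.

One question remains, the height of the barrier itself. The saddle point stands for a barrier of 58.6 kcal/mol in electronic energy above the separated molecules at ωB97M-V/def2-TZVP//B3LYP-D3(BJ)/def2-SVP in the gas phase. Against this value, the blind forecast of 42.0 kcal/mol for the barrier in electronic energy above the separated molecules at ωB97M-V/def2-TZVP//B3LYP-D3(BJ)/def2-SVP in the gas phase came out 16.6 kcal/mol too low.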